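Start with the groups as you see them drawn on this six-membered ring with its two neighbouring nitrogens: `CC(=O)[C:6]1=[CH:3][CH2:4][N:9]=[N:1][CH2:2]1>>CC(=O)[C:6]([CH:3]=[CH2:4])=[CH2:2].[N:9]#[N:1]`. The step drawn here, read from left to right, is a retro-Diels-Alder loss of dinitrogen from a 3,6-dihydropyridazine to a diene. What sits on the atoms that react? C4 and C2 are both methylene carbons, and each is bonded to one nitrogen of the N1-N9 double bond: C4 to N9, C2 to N1. C2 is also bonded to C6, which carries the acetyl group and is doubly bonded to C3. C3 bears one hydrogen and is joined to C4. Which bonds change? C4-N9 breaks and C2-N1 breaks, and N1-N9 rises to a triple bond. What happens among the carbons? C4-C3 rises to a double bond, C6-C2 rises to a double bond, and C3-C6 drops to a single bond. A barrier is counted from the reactant at its lowest located minimum; no structure was relaxed in a solvent model: each such model acts on the gas-phase geometries as they are; every barrier here is an electronic energy at B3LYP-D3(BJ)/def2-SVP. In the gas phase this step's barrier is 10.3 kcal/mol; in a conductor-like polarizable continuum model of acetonitrile it is 12.1 kcal/mol; the shift with the change of medium is +1.8 kcal/mol. Among the steps counted for the class, 345 in all, eight of ten shifts lie from +0.8 kcal/mol to +2.3 kcal/mol, around a median of +1.9 kcal/mol; this step belongs to those counted and lies within that span. As for a further step of this class, add 1.9 kcal/mol to the value in the gas phase, and the result estimates that step's barrier in the conductor-like model of acetonitrile, plus or minus 1.1 kcal/mol (so far does the span reach from its median); the margin tells how well the one medium's barrier can stand in for the other's, nothing on the continuum model's accuracy; with 1.1 kcal/mol of margin on 1.9 kcal/mol, eight cases of ten share the sign of the shift, while its size runs from +0.8 kcal/mol to +2.3 kcal/mol. On the present step 10.3 kcal/mol plus 1.9 kcal/mol comes out at 12.2 kcal/mol, and the calculation in the conductor-like model of acetonitrile has 12.1 kcal/mol, so that 0.1 kcal/mol lies between the two, inside the margin; without the 1.9 kcal/mol of the rule the gap is 1.8 kcal/mol.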